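Look at `Clc1cccc([N:5]=[N+:8]=[N-:3])c1.CO/[CH:6]=[CH:7]/C=O>>CO[C@H:6]1[N:5](c2cccc(Cl)c2)[N:8]=[N:3][C@@H:7]1C=O` and ask what sits on the atoms that react. N5 carries the chlorophenyl ring, C6 carries the methoxy group and C7 carries the aldehyde. N8 stands between N5 and N3 in the azide chain, and N3 is its bare end. Which bonds must form? N5-C6 and N3-C7 form, and a five-membered ring closes in the product. The step drawn here, read from left to right, is a 1,3-dipolar cycloaddition of an azide to an alkene.

What would you expect from these structures alone? The forecaster reasoned that the methoxy group and the aldehyde would narrow the gap between the interacting orbitals and so ease the addition. Losing the conjugation across the double bond should cost some stabilization. The forecaster argued that trading one carbon-carbon pi bond and one nitrogen-nitrogen pi bond for two new sigma bonds should make the step strongly downhill. It thought the tension in the new ring and the lost conjugation would moderate that release.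

Now we turn to the calculation: here the level is ωB97M-V/def2-TZVP//B3LYP-D3(BJ)/def2-SVP in the gas phase, energies are told in electronic energy and a barrier is measured from the separated molecules, save where something else is named. How high is the barrier? The calculation arrives at a barrier of 20.0 kcal/mol at ωB97M-V/def2-TZVP//B3LYP-D3(BJ)/def2-SVP in the gas phase, in electronic energy, above the separated molecules. The blind forecast of 16.0 kcal/mol for the barrier in electronic energy above the separated molecules at ωB97M-V/def2-TZVP//B3LYP-D3(BJ)/def2-SVP in the gas phase lies 4.0 kcal/mol under the calculated value.

Keep the same saddle point and change the kind of energy. Next in line stands a barrier of 20.7 kcal/mol at ωB97M-V/def2-TZVP//B3LYP-D3(BJ)/def2-SVP in the gas phase, in electronic energy with zero-point energy, above the separated molecules. After that comes a barrier of 20.4 kcal/mol at ωB97M-V/def2-TZVP//B3LYP-D3(BJ)/def2-SVP in the gas phase, in enthalpy, above the separated molecules. The move to free energy brings a barrier of 33.2 kcal/mol at ωB97M-V/def2-TZVP//B3LYP-D3(BJ)/def2-SVP in the gas phase, in free energy (harmonic, 1 atm), above the separated molecules.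

What does the treatment of low modes after Grimme do? It gives each vibration an entropy between that of a harmonic oscillator and that of a free rotor, closer to the rotor the softer the vibration. That treatment yields a barrier of 34.5 kcal/mol at ωB97M-V/def2-TZVP//B3LYP-D3(BJ)/def2-SVP in the gas phase, in free energy (low modes after Grimme, 1 atm), above the separated molecules. The standard state comes next, with a barrier of 31.3 kcal/mol at ωB97M-V/def2-TZVP//B3LYP-D3(BJ)/def2-SVP in the gas phase, in free energy (harmonic, 1 M), above the separated molecules. Its partner with the softened low modes is a barrier of 32.6 kcal/mol at ωB97M-V/def2-TZVP//B3LYP-D3(BJ)/def2-SVP in the gas phase, in free energy (low modes after Grimme, 1 M), above the separated molecules.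

Now hold the geometries fixed and change the method. With the saddle point and the minima on both sides kept as optimised at B3LYP-D3(BJ)/def2-SVP, the barrier in electronic energy above the separated molecules in the gas phase comes to 13.3 kcal/mol at B3LYP-D3(BJ)/def2-SVP, 12.2 kcal/mol at B3LYP-D3(BJ)/6-31G(d), 16.7 kcal/mol at M06-2X/6-31G(d), 19.4 kcal/mol at ωB97X-D/6-311+G(d,p) and 20.0 kcal/mol at ωB97M-V/def2-TZVP. How far does each one sit from the method of the geometry? With B3LYP-D3(BJ)/def2-SVP as the reference, B3LYP-D3(BJ)/6-31G(d)//B3LYP-D3(BJ)/def2-SVP gives a barrier, counted from the separated molecules, that is 1.1 kcal/mol lower, in electronic energy in the gas phase. Next, with B3LYP-D3(BJ)/def2-SVP as the reference, M06-2X/6-31G(d)//B3LYP-D3(BJ)/def2-SVP gives a barrier, counted from the separated molecules, that is 3.4 kcal/mol higher, in electronic energy in the gas phase. Then, with B3LYP-D3(BJ)/def2-SVP as the reference, ωB97X-D/6-311+G(d,p)//B3LYP-D3(BJ)/def2-SVP gives a barrier, counted from the separated molecules, that is 6.1 kcal/mol higher, in electronic energy in the gas phase.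

Where does the step lead? The path ends with a -18.9 kcal/mol reaction energy at ωB97M-V/def2-TZVP//B3LYP-D3(BJ)/def2-SVP in the gas phase, in electronic energy, between the minima at the two ends of the path. The same path shows a -12.1 kcal/mol reaction energy at B3LYP-D3(BJ)/def2-SVP in the gas phase, in electronic energy, between the minima at the two ends of the path. The step also has a -24.6 kcal/mol reaction energy at ωB97M-V/def2-TZVP//B3LYP-D3(BJ)/def2-SVP in the gas phase, in electronic energy, between the separate, relaxed molecules of the two sides. The blind forecast of -31.0 kcal/mol for the reaction energy in electronic energy between the separate, relaxed molecules of the two sides at ωB97M-V/def2-TZVP//B3LYP-D3(BJ)/def2-SVP in the gas phase lies 6.4 kcal/mol under the calculated value.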